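Notes to self on one hydrogen-loss step, `C[C@H:4]1O[CH2:9][C@H:5]2C[C@H:7]21>>C[C:4]1=[CH:7]C[CH:5]=[CH:9]O1.[H][H]`. Start with what sits on the reacting atoms in `C[C@H:4]1O[CH2:9][C@H:5]2C[C@H:7]21`. C4 carries a methyl group, the hydrogen H4 and the ring oxygen. C9 is the methylene carbon on the other side of that same oxygen, and H9 is one of its hydrogens. C5 and C7 are the two fused carbons shared between the oxygen ring and the cyclopropane; an unlabelled methylene carbon completes the three-membered ring. C9 is bonded to C5, and C4 is bonded to C7.

Now the bookkeeping toward `C[C:4]1=[CH:7]C[CH:5]=[CH:9]O1` and `[H][H]`. C4-H4 breaks and C9-H9 breaks. H4-H9 forms, which is the hydrogen molecule leaving. C5-C7 breaks, so the cyclopropane opens and its methylene carbon is left as the link between these two carbons in the one ring that remains. C4-C7 rises to a double bond, and C9-C5 rises to a double bond. The oxygen ends up between two alkene carbons, C4 and C9. At the saddle point the reacting atoms form a ring of six atoms: H4, C4, C7, C5, C9, H9.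

The saddle point and the minima on both sides were optimised at B3LYP-D3(BJ)/def2-SVP; each other level is a single point on those geometries. Convention for everything below: unless something else is named, an energy here is an electronic energy at B3LYP-D3(BJ)/def2-SVP in the gas phase, and a barrier is counted from the minimum at the reactant end of the path.

Questions I want answered. How much does the barrier move when only the dispersion correction is left off? How much does it move at each of the two levels with the triple-zeta basis? How high is the barrier at each level? What does the reaction energy do across the same list?

Shifts, starting with the level closest in name to the geometry's own. The calculation says that going from B3LYP-D3(BJ)/def2-SVP to B3LYP/def2-SVP//B3LYP-D3(BJ)/def2-SVP, in electronic energy in the gas phase, raises the barrier, counted from the minimum at the reactant end of the path, by 1.2 kcal/mol. Next level in the list: going from B3LYP-D3(BJ)/def2-SVP to M06-2X/def2-TZVP//B3LYP-D3(BJ)/def2-SVP, in electronic energy in the gas phase, raises the barrier, counted from the minimum at the reactant end of the path, by 7.3 kcal/mol. For the remaining one, going from B3LYP-D3(BJ)/def2-SVP to ωB97M-V/def2-TZVP//B3LYP-D3(BJ)/def2-SVP, in electronic energy in the gas phase, raises the barrier, counted from the minimum at the reactant end of the path, by 6.9 kcal/mol.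

Then the barriers themselves, same order. From the calculation, on the geometries optimised at B3LYP-D3(BJ)/def2-SVP, the saddle point's and those of the minima on both sides, the barrier in electronic energy above the minimum at the reactant end of the path in the gas phase comes to 76.5 kcal/mol at B3LYP-D3(BJ)/def2-SVP, 77.7 kcal/mol at B3LYP/def2-SVP, 83.9 kcal/mol at M06-2X/def2-TZVP and 83.5 kcal/mol at ωB97M-V/def2-TZVP.

Reaction energies get their own paragraph, same order again. At the geometry's own level the calculation gives a reaction energy of 17.3 kcal/mol in electronic energy between the minima at the two ends of the path at B3LYP-D3(BJ)/def2-SVP in the gas phase. With the dispersion correction left off it gives a reaction energy of 17.1 kcal/mol in electronic energy between the minima at the two ends of the path at B3LYP/def2-SVP//B3LYP-D3(BJ)/def2-SVP in the gas phase. The third entry is a reaction energy of 21.6 kcal/mol in electronic energy between the minima at the two ends of the path at M06-2X/def2-TZVP//B3LYP-D3(BJ)/def2-SVP in the gas phase. The fourth entry from the calculation is a reaction energy of 21.4 kcal/mol in electronic energy between the minima at the two ends of the path at ωB97M-V/def2-TZVP//B3LYP-D3(BJ)/def2-SVP in the gas phase.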